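A four-membered ring and a bare alkyne: the forecaster thought at once of a ring expansion. The forecaster pictured the ring opening while the alkyne is stitched across the gap in one motion. Let me set the players down before I follow that reasoning. In the calculation's naming, partner A is `[CH:1]#[CH:7]`, which bears C1 and C7, and partner B is `O=C1N[NH:3][C:8]1=O`, which bears N3 and C8. I read the drawn structures. N3 and C8 are neighbours in the small ring. N3-C8 breaks. C8-C1 forms. N3-C7 forms. The two alkyne carbons end up between N3 and C8, so the product ring has six members.

Now the forecaster's line of thought. The forecaster reasoned that such an insertion into a single bond would have no easy orbital pathway. It reasoned that the lone pair on N3 should push toward C7. The forecaster pictured C8 turning acylium-like as its bond to N3 stretches, and it thought that C8 would be caught by carbanion-like character building on C1. The forecaster judged that the alkyne, carrying no activating group, would be a poor nucleophile and a poor electrophile alike. It thought the nitrogen lone pair would already be tied up with its carbonyl group. The barrier was therefore expected to lie above the range of ordinary cycloadditions.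

On geometry, the forecaster expected asymmetry. The contact from N3 to C7 should be the tighter one, since the forecaster thought the lone-pair attack would be the initiating push. The bond from C8 to C1 was expected to be the longer one, since the forecaster reasoned that it would form only as the acyl bond to N3 gives way. As for the position of the saddle point, the forecaster reasoned that the release of energy would pull it toward the reactants, but it thought that the forbidden character of the path would temper this. The forecaster concluded that the transition state would be central.

I turn to the calculation, geometry to begin with. I check the carbon-carbon contact. The optimised saddle point has C8-C1 at 2.14 Å at the transition state. On that distance, the forecast of 2.20 Å for C8-C1 is 0.06 Å longer than the calculated value and counts as a hit. Next the nitrogen contact. I find N3-C7 at 2.01 Å. The forecast of 2.00 Å for N3-C7 is 0.01 Å shorter than the calculated value and counts as a hit. The ring bond that opens is my third stop: it goes from N3-C8 at 1.41 Å at the reactant end of the path to N3-C8 at 1.67 Å at the transition state.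

Now the energy. A convention is needed here: energies are given in electronic energy at ωB97M-V/def2-TZVP//B3LYP-D3(BJ)/def2-SVP in the gas phase, unless something else is named, and a barrier is counted from the complex of the two partners. The climb comes out as a 43.2 kcal/mol barrier in electronic energy above the complex of the two partners at ωB97M-V/def2-TZVP//B3LYP-D3(BJ)/def2-SVP in the gas phase. For the height, the blind forecast of 43.0 kcal/mol for the barrier in electronic energy above the complex of the two partners at ωB97M-V/def2-TZVP//B3LYP-D3(BJ)/def2-SVP in the gas phase lies 0.2 kcal/mol under the calculated value and counts as a hit. Beyond the saddle point I note a reaction energy of -57.0 kcal/mol in electronic energy between the minima at the two ends of the path at ωB97M-V/def2-TZVP//B3LYP-D3(BJ)/def2-SVP in the gas phase.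

How far have the bonds come at the top? One definition before I answer: by bond order is meant the Wiberg bond order in the IAO basis, by charge the IAO charge, at B3LYP-D3(BJ)/def2-SVP. I go bond by bond. C8-C1 has made 26% of its change in bond order at the transition state, and N3-C7 has made 29% of its change in bond order. N3-C8 has made 38% of its change in bond order. I commit to one overall figure: on average the three forming and breaking bonds stand at 31% of their change in bond order. Where the saddle point sits on the path: the blind forecast that the transition state would be central does not hold: the saddle point is early.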